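`C=C/C=C/[c:7]1o[cH:5][cH:1][cH:3]1.C[N:9]=[O:4]`

Start with the ring of atoms in which the bonds change: C7, C3, C1 and C5 of the furan, then O4 and N9 of the nitroso compound. At the saddle point these reacting atoms form a ring of six, and the arrangement there is endo.

Who brings what? The furan is `C=C/C=C/[c:7]1o[cH:5][cH:1][cH:3]1`; its C7 carries the butadienyl chain, and C5 at the other side of the ring oxygen carries a hydrogen. The partner is `C[N:9]=[O:4]`, with a methyl group on N9. The whole step reads `C=C/C=C/[c:7]1o[cH:5][cH:1][cH:3]1.C[N:9]=[O:4]>>C=C/C=C/[C@@:7]12O[C@@H:5]([CH:1]=[CH:3]1)[O:4][N:9]2C`.

Now follow the drawn bonds. C7-N9 forms and C5-O4 forms, two new bonds in the same step. C7-C3 drops to a single bond, and C1-C5 drops to a single bond. C3-C1 rises to a double bond. N9-O4 drops to a single bond. The product `C=C/C=C/[C@@:7]12[CH:3]=[CH:1][C@@H:5]([O:4][N:9]1C)O2` is a bicycle in which the furan oxygen bridges C7 and C5. The butadienyl chain is drawn the same on both sides of the arrow.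

The saddle point and the minima on both sides were optimised at B3LYP-D3(BJ)/def2-SVP; each of the other levels is a single point on those geometries. That leaves you with three questions. How high is the barrier at the geometry's own level? What do the other levels give for it? And what is the reaction energy at each of them?

You need a convention before any energy, and here it is: what follows is electronic energy at B3LYP-D3(BJ)/def2-SVP in the gas phase wherever nothing else is named, with each barrier counted from the separated molecules.

Take the barriers in turn, keeping one functional and exchanging the basis set, then the other way round. According to the calculation, on the geometries optimised at B3LYP-D3(BJ)/def2-SVP, the saddle point's and those of the minima on both sides, the barrier in electronic energy above the separated molecules in the gas phase comes to 18.5 kcal/mol at B3LYP-D3(BJ)/def2-SVP, 17.3 kcal/mol at B3LYP-D3(BJ)/6-31G(d) and 15.2 kcal/mol at PBE0-D3(BJ)/def2-SVP.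

And the reaction energies, in the same order of levels? The geometry's own level has a 3.4 kcal/mol reaction energy in electronic energy between the separate, relaxed molecules of the two sides at B3LYP-D3(BJ)/def2-SVP in the gas phase. With the other basis set you find a 1.8 kcal/mol reaction energy in electronic energy between the separate, relaxed molecules of the two sides at B3LYP-D3(BJ)/6-31G(d)//B3LYP-D3(BJ)/def2-SVP in the gas phase. The third level comes out with a -3.2 kcal/mol reaction energy in electronic energy between the separate, relaxed molecules of the two sides at PBE0-D3(BJ)/def2-SVP//B3LYP-D3(BJ)/def2-SVP in the gas phase.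

Now the shifts of the barrier against the geometry's own level. For the exchange of basis set, going from B3LYP-D3(BJ)/def2-SVP to B3LYP-D3(BJ)/6-31G(d)//B3LYP-D3(BJ)/def2-SVP, in electronic energy in the gas phase, lowers the barrier, counted from the separated molecules, by 1.3 kcal/mol. For the third level, going from B3LYP-D3(BJ)/def2-SVP to PBE0-D3(BJ)/def2-SVP//B3LYP-D3(BJ)/def2-SVP, in electronic energy in the gas phase, lowers the barrier, counted from the separated molecules, by 3.3 kcal/mol.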